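Which bonds have to be made and broken in `C[C:9]1(C)[C:4](=O)[O:2][C@@H:3]1c1ccccc1Cl>>C[C:9](C)=[CH:3]c1ccccc1Cl.O=[C:4]=[O:2]`, and how high is the barrier for that change?

Let us take it slowly, starting with the labelled atoms: C9-C4 breaks and C3-O2 breaks, while C9-C3 rises to a double bond and O2-C4 rises to a double bond. Nothing new is joined here, because each of those two double bonds grows out of a single bond that the reactant already has. The step drawn here, read from left to right, is a loss of carbon dioxide from a beta-lactone ([2+2] cycloreversion to an alkene).

Now look at the reactant, `C[C:9]1(C)[C:4](=O)[O:2][C@@H:3]1c1ccccc1Cl`. Its four-membered ring runs from C9 to C4, on to O2, on to C3 and back to C9. All four ring bonds appear in the list of changes. The two that break stand opposite each other in the ring, and the two that become double bonds also stand opposite each other.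

Next, see what each ring atom carries. C4 is the carbonyl carbon, with a doubly bonded oxygen outside the ring. O2 is the ring oxygen, bonded to C4 and C3. C9 carries two methyl groups. C3 is the stereocentre, and it carries one hydrogen and a benzene ring, which has a chlorine on the carbon adjacent to the one attached to C3. None of the bonds to the methyl groups, the benzene ring or the chlorine is among the four that change.

The ring opens into two molecules. In `C[C:9](C)=[CH:3]c1ccccc1Cl` the new double bond joins C9, with its two methyl groups, to C3, with its hydrogen and its chlorinated benzene ring. In `O=[C:4]=[O:2]` C4 now bears two doubly bonded oxygens, and O2 is one of them.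

Gas phase, electronic energies, barriers from the reactant at its lowest located minimum; the geometries come from B3LYP-D3(BJ)/def2-SVP. This step's barrier is 40.3 kcal/mol at B3LYP-D3(BJ)/def2-SVP and 46.6 kcal/mol at ωB97M-V/def2-TZVP: it moves by +6.3 kcal/mol. Of its class 166 steps are computed alike: for them that move has a median of +6.4 kcal/mol, and eight of ten lie between +4.3 kcal/mol and +8.0 kcal/mol: this step lies inside that span. In eight of ten or more of these steps the class's median, added to the barrier at B3LYP-D3(BJ)/def2-SVP, gave the barrier at ωB97M-V/def2-TZVP to within 2.1 kcal/mol: on a next step of the class computed alike allow for that much. This step's own sum, 46.7 kcal/mol, misses its barrier at ωB97M-V/def2-TZVP by 0.1 kcal/mol: within the allowance.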